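`C/[N:4]=[N+:5](\C)[N-:7]C1CCC1.Cl[C:2]#[CH:1]>>C[N:4]1[N:5](C)[N:7](C2CCC2)[C:2](Cl)=[CH:1]1`

`C/[N:4]=[N+:5](\C)[N-:7]C(=O)C(F)(F)F.Cl[C:2]#[CH:1]>>C[N:4]1[N:5](C)[N:7](C(=O)C(F)(F)F)[C:2](Cl)=[CH:1]1`

Each of the two reactions drawn here, read from left to right, is a 1,3-dipolar cycloaddition of an azimine to an alkyne.

Both reactions share one alkyne and one azimine frame. The alkyne is chloroacetylene, whose triple bond C1-C2 carries a hydrogen on C1 and a chlorine on C2. The azimine is an open chain of three nitrogens, N4, N5 and N7, with a double bond N4-N5; N4 and N5 each bear a methyl group, N5 carries the formal positive charge and N7 the formal negative charge. In both members two bonds form, N4-C1 and N7-C2, and they join the ends of the chain to the alkyne carbons. No bond is drawn as breaking: N4-N5 drops to a single bond and C1-C2 drops to a double bond. The group that is changed sits on N7, an atom that gains a bond: the cyclobutyl member has a four-membered carbon ring attached through one ring carbon, and the trifluoroacetyl member has a carbonyl carbon bearing a trifluoromethyl group. Each product is an uncharged five-membered ring in the atom sequence N4, N5, N7, C2, C1, and the changed group ends up on a ring nitrogen adjacent to the chlorine-bearing carbon.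

A barrier means, for both members, the height above the separated molecules; all barriers here are electronic energies in the gas phase; at 1.0 kcal/mol or less a gap counts as too close to call; the geometries come from B3LYP-D3(BJ)/def2-SVP for both levels.

The cyclobutyl member comes to a barrier of 12.2 kcal/mol at B3LYP-D3(BJ)/def2-SVP, the trifluoroacetyl member to one of 8.3 kcal/mol; the gap is 3.9 kcal/mol, and the lower barrier is the trifluoroacetyl member's.

At B3LYP-D3(BJ)/def2-TZVP the barrier is 16.1 kcal/mol for the cyclobutyl member and 13.4 kcal/mol for the trifluoroacetyl member: the trifluoroacetyl member has the lower barrier, by 2.7 kcal/mol.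

The change from B3LYP-D3(BJ)/def2-SVP to B3LYP-D3(BJ)/def2-TZVP moves the cyclobutyl member's barrier by +3.9 kcal/mol and the trifluoroacetyl member's by +5.1 kcal/mol; the gap, the trifluoroacetyl member's barrier less the cyclobutyl member's, goes from -3.9 kcal/mol to -2.7 kcal/mol: a move of 1.2 kcal/mol.

Among 532 counted pairs that 359 reactions of the class form, a gap moves by 0.6 kcal/mol in the median where a barrier moves by 5.1 kcal/mol (sizes alone), and by 1.4 kcal/mol or less in eight pairs of ten; where the gap is called at B3LYP-D3(BJ)/def2-SVP, in 355 pairs, the order holds at B3LYP-D3(BJ)/def2-TZVP in 311, turns in none and is too close to call in 44; this pair is among those counted.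

Where a further pair of the class comes in, carry the gap over from B3LYP-D3(BJ)/def2-SVP to B3LYP-D3(BJ)/def2-TZVP unchanged and allow 1.4 kcal/mol, which covers eight cases of ten; the barriers themselves move at least twice as far: 5.1 kcal/mol in the median against 0.6 kcal/mol; the 1.4 kcal/mol comes from the spread of the gaps' moves and says nothing of the error of either level.

This pair's gap moves by 1.2 kcal/mol, within the allowance of 1.4 kcal/mol; the trifluoroacetyl member has the lower barrier at B3LYP-D3(BJ)/def2-SVP and at B3LYP-D3(BJ)/def2-TZVP alike: the order holds.

How often such an estimate holds was counted on some computed cases of the class; for further cases it may hold less often.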